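`CC[C:4](=O)[O:5]/[C:9](C)=[N:2]/C1CC1`

Study notes, one step. C4 is the carbonyl carbon of a propanoyl group, and it sits on O5. O5 sits on C9, which also carries a methyl group and a double bond to N2. N2 carries a cyclopropyl ring. The reaction as drawn is `CC[C:4](=O)[O:5]/[C:9](C)=[N:2]/C1CC1>>CC[C:4](=O)[N:2](C1CC1)[C:9](C)=[O:5]`. The step drawn here, read from left to right, is a Mumm rearrangement. Comparing the two ends, the N2-C4 bond forms and the O5-C4 bond breaks. C9-O5 rises to a double bond and C9-N2 drops to a single bond. The propanoyl group is then on N2, which carries two carbonyl groups.

From the structures, the forecaster expected a downhill step. It reasoned that two acyl-nitrogen linkages and a carbon-oxygen double bond should beat the ester-type carbonyl and the weaker carbon-nitrogen double bond of the reactant. For the climb, the forecaster pictured N2 attacking C4 through a cyclic transition state with partial tetrahedral character at C4. It judged that a gas-phase acyl shift of this kind with no catalyst should be slow and costly.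

Time to put energies on this. Energies are given in electronic energy at ωB97M-V/def2-TZVP//B3LYP-D3(BJ)/def2-SVP in the gas phase and a barrier is counted from the reactant at its lowest located minimum, unless something else is named. For the saddle point between these two ends, the calculation finds a barrier that comes to 20.4 kcal/mol in electronic energy above the reactant at its lowest located minimum at ωB97M-V/def2-TZVP//B3LYP-D3(BJ)/def2-SVP in the gas phase. The blind forecast of 29.0 kcal/mol for the barrier in electronic energy above the reactant at its lowest located minimum at ωB97M-V/def2-TZVP//B3LYP-D3(BJ)/def2-SVP in the gas phase turned out 8.6 kcal/mol too high.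

Now the kinds of energy, one at a time. Zero-point energy brings a barrier that comes to 19.5 kcal/mol in electronic energy with zero-point energy above the reactant at its lowest located minimum at ωB97M-V/def2-TZVP//B3LYP-D3(BJ)/def2-SVP in the gas phase. Enthalpy comes with a barrier that comes to 19.3 kcal/mol in enthalpy above the reactant at its lowest located minimum at ωB97M-V/def2-TZVP//B3LYP-D3(BJ)/def2-SVP in the gas phase. The free energy of activation is the difference in free energy between the saddle point and the reactant, the term that goes into the rate of the step. The harmonic treatment has a barrier that comes to 20.1 kcal/mol in free energy (harmonic, 1 atm) above the reactant at its lowest located minimum at ωB97M-V/def2-TZVP//B3LYP-D3(BJ)/def2-SVP in the gas phase. Handling the low modes separately gives a barrier that comes to 20.0 kcal/mol in free energy (low modes after Grimme, 1 atm) above the reactant at its lowest located minimum at ωB97M-V/def2-TZVP//B3LYP-D3(BJ)/def2-SVP in the gas phase. On the other standard state, the harmonic count has a barrier that comes to 20.1 kcal/mol in free energy (harmonic, 1 M) above the reactant at its lowest located minimum at ωB97M-V/def2-TZVP//B3LYP-D3(BJ)/def2-SVP in the gas phase. The low-mode count there has a barrier that comes to 20.0 kcal/mol in free energy (low modes after Grimme, 1 M) above the reactant at its lowest located minimum at ωB97M-V/def2-TZVP//B3LYP-D3(BJ)/def2-SVP in the gas phase.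

Next, the method, with the geometries kept. Level after level on the same structures (the saddle point and the minima on both sides, from B3LYP-D3(BJ)/def2-SVP), the barrier in electronic energy above the reactant at its lowest located minimum in the gas phase reads 19.6 kcal/mol at B3LYP-D3(BJ)/def2-SVP, 19.2 kcal/mol at PBE0-D3(BJ)/def2-SVP, 19.6 kcal/mol at ωB97X-D/6-311+G(d,p), 20.6 kcal/mol at ωB97X-D/def2-SVP and 20.4 kcal/mol at ωB97M-V/def2-TZVP. Taking the shifts one by one, with B3LYP-D3(BJ)/def2-SVP as the reference, PBE0-D3(BJ)/def2-SVP//B3LYP-D3(BJ)/def2-SVP moves the barrier, counted from the reactant at its lowest located minimum, by no more than 0.4 kcal/mol, in electronic energy in the gas phase: the two values count as about the same. Next, from B3LYP-D3(BJ)/def2-SVP to ωB97X-D/6-311+G(d,p)//B3LYP-D3(BJ)/def2-SVP the barrier, counted from the reactant at its lowest located minimum, moves by 0.0 kcal/mol: the two values count as about the same; both barriers are in electronic energy in the gas phase. For the remaining functional and basis, with B3LYP-D3(BJ)/def2-SVP as the reference, ωB97X-D/def2-SVP//B3LYP-D3(BJ)/def2-SVP moves the barrier, counted from the reactant at its lowest located minimum, by no more than 1.0 kcal/mol, in electronic energy in the gas phase: the two values count as about the same.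

The step ends at `CCC(=O)N(C(C)=O)C1CC1`. It carries a -13.0 kcal/mol reaction energy in electronic energy between the reactant and the product, each at its lowest located minimum at ωB97M-V/def2-TZVP//B3LYP-D3(BJ)/def2-SVP in the gas phase. The blind forecast of -13.0 kcal/mol for the reaction energy in electronic energy between the reactant and the product, each at its lowest located minimum at ωB97M-V/def2-TZVP//B3LYP-D3(BJ)/def2-SVP in the gas phase turned out exactly right, which counts as a hit. The path carries a -15.2 kcal/mol reaction energy in electronic energy between the minima at the two ends of the path at ωB97M-V/def2-TZVP//B3LYP-D3(BJ)/def2-SVP in the gas phase. It also carries a -16.5 kcal/mol reaction energy in electronic energy between the minima at the two ends of the path at B3LYP-D3(BJ)/def2-SVP in the gas phase.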